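`Br[c:4]1[cH:1][cH:9]o[cH:2]1.C/[CH:6]=[CH:8]/C#N`

The question is what exchanging the cyano group on C8 for a nitro group does to the barrier and the transition state of the cycloaddition of `Br[c:4]1[cH:1][cH:9]o[cH:2]1` with its alkene partner.

Start with the structures as drawn. The furan carries a bromine on C4, and its ring oxygen is bonded to C2 and C9. In the cyano member the alkene is `C/[CH:6]=[CH:8]/C#N`, and in the nitro member it is `C/[CH:6]=[CH:8]/[N+](=O)[O-]`. Two new bonds form, C9-C8 and C2-C6. C1-C4 rises to a double bond, and C8-C6 drops to a single bond. The varied group therefore sits directly on a reacting atom, C8, which forms a new bond to C9. The methyl group sits on the other alkene carbon, C6, in both members.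

From the structures alone, the forecaster judged the furan a poor diene and expected the bromine on C4 to withdraw some density from it. It reasoned that both reactions would lean on how strongly the alkene partner pulls electrons toward itself. The forecaster thought the nitro group a far stronger acceptor than the cyano group. It expected the nitro group to lower the empty orbital of the alkene further. The forecaster concluded that the nitro member would have the lower barrier and guessed how wide the gap would be.

Unless something else is named, an energy here is an electronic energy at ωB97M-V/def2-TZVP on geometries from B3LYP-D3(BJ)/def2-SVP in the gas phase, and a barrier is counted from the separated molecules. On the direction of the change, the blind forecast that the nitro member would have the lower barrier holds: the barrier in electronic energy above the separated molecules at ωB97M-V/def2-TZVP//B3LYP-D3(BJ)/def2-SVP in the gas phase for the nitro member, 16.9 kcal/mol, is lower than that for the cyano member, 20.1 kcal/mol. The blind forecast of 4.0 kcal/mol for the gap by which the nitro member would lie below the other, both barriers taken in electronic energy above the separated molecules at ωB97M-V/def2-TZVP//B3LYP-D3(BJ)/def2-SVP in the gas phase, came out 0.8 kcal/mol too large, which counts as a hit. Counted between the two members, the barrier in electronic energy above the separated molecules at ωB97M-V/def2-TZVP//B3LYP-D3(BJ)/def2-SVP in the gas phase of the cyano member lies 3.2 kcal/mol above that of the nitro member.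

Next come the transition states. By bond order is meant the Wiberg bond order in the IAO basis, by charge the IAO charge, at B3LYP-D3(BJ)/def2-SVP. The transition state is central in both members.

The group stands on C8. The bond to ask about next is C9-C8, set beside C2-C6. In the nitro member, C9-C8 at the transition state of the nitro member, 2.35 Å, is longer than C2-C6, 1.95 Å. For that member, at the transition state of the nitro member, C2-C6 is further along than C9-C8. In the cyano member, C9-C8 at the transition state of the cyano member, 2.33 Å, is longer than C2-C6, 1.96 Å. Across the pair, the two members are about the same in the C9-C8 distance, the C2-C6 distance, the charge on C9, the charge on C2 and the charge on C6, all at the transition state.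

Turning to C8, the atom that carries the group, the charge on C8 at the transition state of the cyano member, -0.24 e, is more negative than that at the transition state of the nitro member, -0.16 e.

The step ends in a bicyclic product, `C[C@H]1[C@H](C#N)[C@@H]2C=C(Br)[C@H]1O2` for the cyano member and `C[C@@H]1[C@@H]([N+](=O)[O-])[C@H]2C=C(Br)[C@@H]1O2` for the nitro member. At that end of the step, the reaction energy in electronic energy between the separate, relaxed molecules of the two sides at ωB97M-V/def2-TZVP//B3LYP-D3(BJ)/def2-SVP in the gas phase for the nitro member, -16.9 kcal/mol, is lower than that for the cyano member, -15.1 kcal/mol.

A second pair of barriers completes the answer, and the barrier in electronic energy above the separated molecules at B3LYP-D3(BJ)/def2-SVP in the gas phase for the nitro member, 12.9 kcal/mol, is lower than that for the cyano member, 16.5 kcal/mol.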